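What is the barrier of `COC(=O)[C:1]1=[CH:7][C@H:3]2C[C@@H](C(F)(F)F)[C@@H:2]1[O:6][C:4]2=O>>COC(=O)[C:1]1=[CH:2][C@H](C(F)(F)F)C[CH:3]=[CH:7]1.O=[C:4]=[O:6]` in two kinds of calculation, and what should I allow for on a next step of its class?

The bonds to be broken are C3-C4 and C2-O6, and no bond has to be made between atoms that start apart. As drawn, from left to right, this step is a retro-Diels-Alder loss of carbon dioxide from the bicyclic adduct of a 2-pyrone and an alkene.

Take the reactant, `COC(=O)[C:1]1=[CH:7][C@H:3]2C[C@@H](C(F)(F)F)[C@@H:2]1[O:6][C:4]2=O`, atom by atom. It holds a six-membered carbon ring made up of C1, C7, C3, a methylene carbon, the carbon bearing the trifluoromethyl group, and C2. C2 and C3 are the bridgeheads, and a two-atom lactone bridge spans them, with O6 on C2 and the carbonyl carbon C4 on C3. C1 and C7 share the one double bond of the carbon ring, and C1 carries the methyl ester group. C2 lies between C1 and the carbon bearing the trifluoromethyl group, while C3 lies between C7 and the methylene carbon; each bridgehead bears one hydrogen.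

As C3-C4 and C2-O6 break, the bridge leaves whole as carbon dioxide, `O=[C:4]=[O:6]`, in which O6-C4 rises to a double bond. The carbon ring remains as the cyclohexadiene `COC(=O)[C:1]1=[CH:2][C@H](C(F)(F)F)C[CH:3]=[CH:7]1`. In it, C1-C2 and C3-C7 each rise to a double bond, with C2 and C3 each bearing one hydrogen, and C7-C1 drops to a single bond.

Gas phase, electronic energies, barriers from the reactant at its lowest located minimum; the geometries come from B3LYP-D3(BJ)/def2-SVP. This step's barrier is 33.1 kcal/mol at B3LYP/def2-SVP and 33.3 kcal/mol at B3LYP-D3(BJ)/def2-SVP: it moves by +0.2 kcal/mol. Its class, 244 steps computed alike, has a median of -0.3 kcal/mol for that change, with eight of ten from -0.7 kcal/mol to +0.2 kcal/mol: this step lies at the upper edge of that span. A small median move, -0.3 kcal/mol: the allowance is what to mind; for a next step of this class computed alike, add the class's median to its barrier at B3LYP/def2-SVP and allow 0.5 kcal/mol either way for the barrier at B3LYP-D3(BJ)/def2-SVP: it held in eight of ten or more of these steps. Left as it stands, this step's 33.1 kcal/mol at B3LYP/def2-SVP lies 0.2 kcal/mol from its barrier at B3LYP-D3(BJ)/def2-SVP; the sum with the median, 32.8 kcal/mol, is 0.5 kcal/mol off, within the allowance; on this step the median added makes the miss larger, not smaller. This step belongs to the 244 steps counted.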